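Which bonds have to be made and broken, and between which named atoms, as you read across `C[C:2]1=[C:7](c2cc(F)cc(F)c2)[CH2:4][CH:3]=[CH:8][CH2:5]1>>C[c:2]1[c:7](-c2cc(F)cc(F)c2)[cH:4][cH:3][cH:8][cH:5]1.[H][H]`? As drawn, from left to right, this step is a loss of dihydrogen from a cyclohexa-1,4-diene to an arene. Start with the hydrogens: H4-H5 is the new bond, and it forms between H4, bonded to C4 in the reactant, and H5, bonded to C5. H4-C4 breaks and C5-H5 breaks. That makes one bond that forms and two that break.

Where do those two hydrogens start? C4 and C5 are the two methylene carbons of a six-membered carbon ring, and each carries a second hydrogen that stays in place. You can trace a route from C4 to C5 around the ring in two ways: through C7 and C2, or through C3 and C8.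

What else is on the ring? C2 bears a methyl group. C7 bears a phenyl ring with two fluorine atoms, each meta to the bond that joins this phenyl ring to C7. C3 and C8 each bear one hydrogen.

And the carbon skeleton? C7-C2 and C8-C3 are the two double bonds of the reactant, with C4 between them on one side and C5 on the other, and both give up double-bond character. C4-C7, C4-C3, C2-C5 and C5-C8 are single bonds in the reactant, and all four gain double-bond character. You will find that no carbon-carbon bond forms or breaks.

What is new in the product? A benzene ring stands where the diene ring stood, with the methyl group and the fluorinated phenyl group on neighbouring ring carbons and one hydrogen on each of C4, C3, C8 and C5, and beside it lies a separate molecule of dihydrogen.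

On geometries from B3LYP-D3(BJ)/def2-SVP throughout: electronic energies in the gas phase, with barriers from the reactant at its lowest located minimum. This step's barrier reads 45.2 kcal/mol at B3LYP-D3(BJ)/def2-SVP and 49.2 kcal/mol at ωB97M-V/def2-TZVP, a move by +4.0 kcal/mol. For that change the class's median is +3.6 kcal/mol over 73 steps computed alike; eight of ten lie between +3.2 kcal/mol and +4.0 kcal/mol; this step lies at the upper edge of that span. In eight of ten or more of these steps the class's median, added to the barrier at B3LYP-D3(BJ)/def2-SVP, gave the barrier at ωB97M-V/def2-TZVP to within 0.4 kcal/mol: on a next step of the class computed alike allow for that much. For this step too the sum came within the allowance: 48.8 kcal/mol, 0.4 kcal/mol from its barrier at ωB97M-V/def2-TZVP; with nothing added the two barriers lie 4.0 kcal/mol apart; this step is itself among the 73 steps counted.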